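`CC(=O)[CH:2]=[N+:8]=[N-:4].CO[C:7](C)=[CH2:5]`

C2-C7, N4-C5, C2-N8, C7-C5 and N8-N4 are the bonds to look at in this drawing: `CC(=O)[CH:2]=[N+:8]=[N-:4].CO[C:7](C)=[CH2:5]>>CO[C@@:7]1(C)[C@H:2](C(C)=O)[N:8]=[N:4][CH2:5]1`. The step drawn here, read from left to right, is a 1,3-dipolar cycloaddition of a diazo compound to an alkene.

The diazo compound, `CC(=O)[CH:2]=[N+:8]=[N-:4]`, offers a chain of three reacting atoms: C2, N8 and N4. C2 carries one hydrogen and an acetyl group, with the ketone carbon bonded straight to C2. N8, in the middle of the chain, has a formal positive charge, and N4, at its end, has a formal negative charge. The alkene, `[CH2:5]=[C:7](C)OC`, offers the two carbons of its double bond, C7 and C5. C7 carries a methoxy group and a methyl group, and C5 is a methylene end with two hydrogens.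

Two bonds have to be made. C2-C7 forms between the diazo carbon and the alkene carbon that bears the methoxy group. N4-C5 forms between the end nitrogen and the methylene end of the alkene. C2-N8 drops to a single bond, and C7-C5 drops to a single bond. N8-N4 is drawn as a double bond on both sides of the arrow. At the saddle point the reacting atoms form a ring of five atoms, and the acetyl carbonyl group there is s-trans to the C2-N8 bond beside it.

The product is one molecule holding every atom of the two reactants. What is new in it is a five-membered ring of three carbons and two nitrogens, with no formal charge on N8 or N4. C2 now bears its hydrogen and the acetyl group inside that ring, C7 bears the methoxy and methyl groups, and both are drawn as stereocentres.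

Both barriers count from the separated molecules, at B3LYP-D3(BJ)/def2-SVP in the gas phase, with geometries and harmonic frequencies of that level; in this class two molecules meet at the saddle point. Added here is the change in zero-point energy, the energy that a molecule's vibrations keep even at absolute zero. In electronic energy 20.1 kcal/mol, with zero-point energy 21.2 kcal/mol: this reaction's correction comes to +1.1 kcal/mol. 641 reactions counted for the class: a median correction of +1.6 kcal/mol, four in five between +1.2 kcal/mol and +2.0 kcal/mol. For a further reaction of the class: its electronic barrier plus 1.6 kcal/mol, margin 0.4 kcal/mol: enough in at least four of five counted reactions. This reaction's own sum, 21.7 kcal/mol, misses the computed 21.2 kcal/mol by 0.5 kcal/mol: outside the margin.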